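Question: how high is the barrier for the addition of `CC(=O)C#[N+][O-]` to `C#CC(C)=O`, and what does that figure depend on?

Read the structures as drawn. In `CC(=O)[C:6]#[N+:1][O-:7]` an acetyl group sits on C6, which is joined to N1, and N1 carries the terminal oxygen O7 with its formal negative charge. In `CC(=O)[C:3]#[CH:8]` an acetyl group sits on C3, while C8 bears only a hydrogen. C6-C8 forms and O7-C3 forms, so a five-membered ring closes, giving `CC(=O)c1cc(C(C)=O)on1`.

The forecaster reasoned that both acetyl groups pull the same way, so that the two partners should not help each other. It reasoned that both linear units would have to bend on the way to the saddle point, which should cost energy. The forecaster thought that the ketone on the alkyne would give some acceleration. For the reaction energy it expected a strongly negative value, since two pi bonds would be traded for two sigma bonds in a ring that should be stabilised.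

A convention comes before any energy: barriers are counted from the separated molecules; unless something else is named they are given in electronic energy, in the gas phase, at ωB97M-V/def2-TZVP//B3LYP-D3(BJ)/def2-SVP. In the calculation the saddle point stands for an 8.1 kcal/mol barrier in electronic energy above the separated molecules at ωB97M-V/def2-TZVP//B3LYP-D3(BJ)/def2-SVP in the gas phase. On the height of the climb, the blind forecast of 13.0 kcal/mol for the barrier in electronic energy above the separated molecules at ωB97M-V/def2-TZVP//B3LYP-D3(BJ)/def2-SVP in the gas phase lies 4.9 kcal/mol over the calculated value. The product side closes the balance with a reaction energy in electronic energy between the separate, relaxed molecules of the two sides at ωB97M-V/def2-TZVP//B3LYP-D3(BJ)/def2-SVP in the gas phase that comes to -90.9 kcal/mol. The blind forecast of -70.0 kcal/mol for the reaction energy in electronic energy between the separate, relaxed molecules of the two sides at ωB97M-V/def2-TZVP//B3LYP-D3(BJ)/def2-SVP in the gas phase lies 20.9 kcal/mol over the calculated value.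

Now the kind of energy. As a start, going from electronic energy to electronic energy with zero-point energy at B3LYP-D3(BJ)/def2-SVP in the gas phase moves the barrier, counted from the separated molecules, by 0.5 kcal/mol, which counts as about the same. Likewise, going from electronic energy to enthalpy at B3LYP-D3(BJ)/def2-SVP in the gas phase moves the barrier, counted from the separated molecules, by 0.2 kcal/mol, which counts as about the same. The free energy of activation is the difference in free energy between the transition state and the chosen starting point, the quantity that enters the rate constant. For this step, going from electronic energy to free energy (harmonic, 1 atm) at B3LYP-D3(BJ)/def2-SVP in the gas phase raises the barrier, counted from the separated molecules, by 12.9 kcal/mol. With the low modes treated separately, the computed result is a 21.6 kcal/mol barrier in free energy (low modes after Grimme, 1 atm) above the separated molecules at ωB97M-V/def2-TZVP//B3LYP-D3(BJ)/def2-SVP in the gas phase. Changing the standard state leads to a 19.8 kcal/mol barrier in free energy (low modes after Grimme, 1 M) above the separated molecules at ωB97M-V/def2-TZVP//B3LYP-D3(BJ)/def2-SVP in the gas phase.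

Finally the starting point of the count. The two molecules can form a complex, and from that zero the same saddle point means a 13.0 kcal/mol barrier in electronic energy above the complex of the two partners at ωB97M-V/def2-TZVP//B3LYP-D3(BJ)/def2-SVP in the gas phase.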